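We write the step on the board: `C/[CH:8]=[CH:1]/Br.O=[N+]([O-])c1ccc([C:7](=[O:6])[O:10][OH:4])cc1>>C[C@H:8]1[C@H:1](Br)[O:4]1.O=[N+]([O-])c1ccc([C:7]([OH:6])=[O:10])cc1`. The forecaster thought of one oxygen going across to both carbons of the double bond in a single motion, with the peroxide bond breaking and the proton moving over. The step drawn here, read from left to right, is an epoxidation of an alkene by a peracid (the Prilezhaev reaction). Partner A is `C/[CH:8]=[CH:1]/Br`, which bears C1 and C8, and partner B is `[O:6]=[C:7]([O:10][OH:4])c1ccc([N+](=O)[O-])cc1`, which bears H4, O4, O6, C7 and O10.

Let us read the drawing slowly. The double bond joins C8, which carries a methyl group, to C1, which carries the bromine. On the other molecule O4 bears H4 and is joined through O10 to C7, and C7 also carries the double-bonded O6. A nitro group stands on the ring across from C7. On the right of the arrow O4 is bonded to both C8 and C1, the former H4 is on O6, and O4-O10 is gone.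

Now we follow the forecaster's reasoning. The forecaster reasoned that the methyl group would make C8 the more nucleophilic end, which is probably mistaken, since a methyl group on its own favours the far carbon, here C1. It reasoned that the bromine would depress the nucleophilicity of the whole double bond, and that this would raise the barrier. The nitro group should weaken the peroxide bond and improve the leaving group, and that should lower the barrier in part. The barrier from the complex of the two partners should also carry the entropic tightening of two molecules becoming one transition state. The forecaster expected C8-O4 to be still long at the transition state, with positive character building preferentially at C8. The peroxide bond O4-O10 should be stretched well past its resting length and only partly cleaved. The forecaster concluded that the transition state would sit between the extremes and would be central.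

We turn to the saddle point itself. The calculation locates it with a single imaginary frequency of 439i cm-1, and the path has a single stage. The optimised structure has C8-O4 at 1.97 Å at the transition state. The forecast of 2.15 Å for C8-O4 turned out 0.18 Å too long. The peroxide bond goes from O4-O10 at 1.42 Å at the reactant end of the path to O4-O10 at 1.83 Å at the transition state. On this bond, the forecast of 1.85 Å for O4-O10 turned out 0.02 Å too long, which counts as a hit.

We write the remaining lengths next to those two. C8-O4 at the transition state, 1.97 Å, is shorter than C1-O4, 2.22 Å. Around H4, H4-O6 at the transition state, 1.64 Å, is longer than O4-H4, 1.01 Å.

Bond orders take us past the lengths. The bond orders are of Wiberg's kind, in the IAO basis and the charges are IAO charges, at B3LYP-D3(BJ)/def2-SVP. At the oxygen being delivered, the bond order of C8-O4 at the transition state, 0.34, is larger than that of C1-O4, 0.25. In the same structure, C8-O4 has covered 38% of the way to its product bond order at the transition state, and C1-O4 has covered 25% of the way to its product bond order. The peroxide bond stands at a bond order of 0.51 for O4-O10, and O4-O10 has covered 48% of the way to its product bond order. Around H4 again, O4-H4 has covered 9% of the way to its product bond order, and H4-O6 has covered 14% of the way to its product bond order. Along the path H4-O6 and O4-H4 change together. Over the whole set, the several forming and breaking bonds have made 27% of their change in bond order on average at the transition state. As to the look of the saddle point, the blind forecast that the transition state would be central does not hold: the transition state is early.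

Next we ask what has passed between the two molecules. In the calculation, partner A has given up 0.34 e of charge at the transition state. The orbitals of the separate partners go on the board beside that: the gap from the HOMO of partner A to the LUMO of partner B at B3LYP-D3(BJ)/def2-SVP, 3.4 eV, is smaller than the gap from the HOMO of partner B to the LUMO of partner A at B3LYP-D3(BJ)/def2-SVP, 8.0 eV.

That leaves the energies. Unless something else is named, an energy here is a free energy (harmonic, 1 M) at M06-2X/def2-TZVP on geometries from B3LYP-D3(BJ)/def2-SVP in the gas phase and a barrier is counted from the complex of the two partners. Across the whole step we have a reaction energy of -55.8 kcal/mol at M06-2X/def2-TZVP//B3LYP-D3(BJ)/def2-SVP in the gas phase, in free energy (harmonic, 1 M), between the minima at the two ends of the path. On the distortion of the two molecules, the electronic distortion energy of partner B at B3LYP-D3(BJ)/def2-SVP in the gas phase, 26.8 kcal/mol, is larger than that of partner A, 2.4 kcal/mol. As computed, the barrier in free energy (harmonic, 1 M) above the complex of the two partners in the gas phase, always with the saddle point and the minima on both sides as optimised at B3LYP-D3(BJ)/def2-SVP, comes to 20.1 kcal/mol at B3LYP-D3(BJ)/def2-SVP, 22.6 kcal/mol at PBE0-D3(BJ)/def2-TZVP, 29.3 kcal/mol at ωB97M-V/def2-TZVP, 28.7 kcal/mol at ωB97X-D/def2-TZVP and 33.3 kcal/mol at M06-2X/def2-TZVP. The blind forecast of 19.0 kcal/mol for the barrier in free energy (harmonic, 1 M) above the complex of the two partners at M06-2X/def2-TZVP//B3LYP-D3(BJ)/def2-SVP in the gas phase turned out 14.3 kcal/mol too low.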